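Start with what sits on the reacting atoms. In the dipole `C[C:2]#[N+:1][CH2-:3]`, C2 carries a methyl group and is joined to the positively charged N1; on the other side of N1 stands C3, a methylene end with the formal negative charge. In the alkene `CCS[CH:7]=[CH2:8]`, C7 bears the ethylthio group and C8 is a plain methylene end. The product `CCS[C@H:7]1[C:2](C)=[N:1][CH2:3][CH2:8]1` is a five-membered ring with a carbon-nitrogen double bond. To get there, C2-C7 forms and C3-C8 forms, while C7-C8 drops to a single bond and C2-N1 drops to a double bond. The sulfur-bearing carbon ends up next to the methyl-bearing carbon of the imine.

How high would one put the climb from the drawings alone? The forecaster reasoned that the dipole reacts mainly through its filled orbital and should pair best with alkenes that have a low empty orbital. It thought that the ethylthio group would do little to bring that empty orbital down, so the sulfur should give only slight help. The forecaster argued that the sulfur lone pair could steady some positive charge at the substituted alkene carbon. It judged that the methyl group should cost next to nothing, and that the dipole would need little bending to reach the saddle point. On the energy of the whole reaction, the forecaster reasoned that a charge-separated starting material should be rich in energy. It also expected the trade of two pi bonds for two sigma bonds to release a great deal of energy.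

Now to the computed values; energies are given in electronic energy at ωB97M-V/def2-TZVP//B3LYP-D3(BJ)/def2-SVP in the gas phase, unless something else is named, and a barrier is counted from the separated molecules. For this saddle point the calculation gives a barrier of 4.2 kcal/mol in electronic energy above the separated molecules at ωB97M-V/def2-TZVP//B3LYP-D3(BJ)/def2-SVP in the gas phase. On the height of the climb: the blind forecast of 11.0 kcal/mol for the barrier in electronic energy above the separated molecules at ωB97M-V/def2-TZVP//B3LYP-D3(BJ)/def2-SVP in the gas phase lies 6.8 kcal/mol over the calculated value. The ring closure itself comes with a reaction energy in electronic energy between the separate, relaxed molecules of the two sides at ωB97M-V/def2-TZVP//B3LYP-D3(BJ)/def2-SVP in the gas phase that comes to -77.9 kcal/mol. The blind forecast of -58.0 kcal/mol for the reaction energy in electronic energy between the separate, relaxed molecules of the two sides at ωB97M-V/def2-TZVP//B3LYP-D3(BJ)/def2-SVP in the gas phase lies 19.9 kcal/mol over the calculated value.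

That barrier is one of several that can be quoted for the same saddle point. Changing only the method, keeping the structures of the saddle point and of the minima on both sides as B3LYP-D3(BJ)/def2-SVP gave them, the barrier in electronic energy above the separated molecules in the gas phase is 1.7 kcal/mol at B3LYP-D3(BJ)/def2-SVP, 0.4 kcal/mol at PBE0-D3(BJ)/def2-SVP, 4.8 kcal/mol at ωB97X-D/6-311+G(d,p), 5.9 kcal/mol at ωB97X-D/def2-TZVP and 4.2 kcal/mol at ωB97M-V/def2-TZVP. Measured against the method that supplied the geometries, in electronic energy in the gas phase, the change from B3LYP-D3(BJ)/def2-SVP to PBE0-D3(BJ)/def2-SVP//B3LYP-D3(BJ)/def2-SVP lowers the barrier, counted from the separated molecules, by 1.3 kcal/mol. With another functional, in electronic energy in the gas phase, the change from B3LYP-D3(BJ)/def2-SVP to ωB97X-D/6-311+G(d,p)//B3LYP-D3(BJ)/def2-SVP raises the barrier, counted from the separated molecules, by 3.1 kcal/mol. With its other basis set, in electronic energy in the gas phase, the change from B3LYP-D3(BJ)/def2-SVP to ωB97X-D/def2-TZVP//B3LYP-D3(BJ)/def2-SVP raises the barrier, counted from the separated molecules, by 4.2 kcal/mol.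

The surroundings come next. For toluene, going from the gas phase to a conductor-like polarizable continuum model of toluene at B3LYP-D3(BJ)/def2-SVP, in electronic energy, raises the barrier, counted from the separated molecules, by 1.1 kcal/mol, and going from the gas phase to the SMD (solvation model based on density) continuum model of toluene at B3LYP-D3(BJ)/def2-SVP, in electronic energy, raises the barrier, counted from the separated molecules, by 1.2 kcal/mol. For acetonitrile, going from the gas phase to a conductor-like polarizable continuum model of acetonitrile at B3LYP-D3(BJ)/def2-SVP, in electronic energy, raises the barrier, counted from the separated molecules, by 1.9 kcal/mol, and going from the gas phase to the SMD (solvation model based on density) continuum model of acetonitrile at B3LYP-D3(BJ)/def2-SVP, in electronic energy, raises the barrier, counted from the separated molecules, by 2.1 kcal/mol.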